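`CO[Si](OC)(OC)[C:6]([O:3][CH2:2][CH:9]=[CH2:1])=[CH2:5]`

I start with what is drawn. C6 carries the trimethoxysilyl group and O3, and it is double-bonded to the methylene end C5. O3 is bonded to the methylene carbon C2. C2 is joined to C9, and C9 is double-bonded to the terminal carbon C1. The silicon therefore sits on C6, right next to both C5 and O3.

I write the step down: `CO[Si](OC)(OC)[C:6]([O:3][CH2:2][CH:9]=[CH2:1])=[CH2:5]>>CO[Si](OC)(OC)[C:6](=[O:3])[CH2:5][CH2:1][CH:9]=[CH2:2]`.

The step drawn here, read from left to right, is a Claisen-type [3,3]-sigmatropic rearrangement of an allyl vinyl or allyl aryl ether, sulfide or amine.

Now I read the changes off the two sides. C5-C1 forms. O3-C2 breaks. C6-O3 rises to a double bond. C2-C9 rises to a double bond as well. C5-C6 drops to a single bond. C9-C1 drops to a single bond. The reacting atoms form a ring of six atoms at the transition state, and that ring is a boat.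

What would one expect from this? The forecaster reasoned that the shift would be pericyclic and would run in a single stage with no intermediate. It argued that silicon on C6 would weaken the donor quality of the enol ether. It reasoned, mistakenly, that the oxygen would stabilize positive character at C2; in fact O3 is the atom leaving C2, and it is the adjacent C9-C1 double bond that would stabilize such a charge. The forecaster concluded that O3-C2 would change before C5-C1. The forecaster judged that the transition state would be central. The forecaster thought that a boat would cost more than a chair. It assumed that the silyl group would lower the barrier only slightly. The forecaster inferred its figure for the barrier from those two thoughts.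

Now I follow the path. I fix my terms here. The level is B3LYP-D3(BJ)/def2-SVP in the gas phase, the energies are given in electronic energy and a barrier is counted from the minimum at the reactant end of the path, unless something else is named. By bond order is meant the Wiberg bond order in the IAO basis, by charge the IAO charge.

I look at C5-C1 and O3-C2. 24% into the stretch of the path in which the bonds change, the electronic energy at B3LYP-D3(BJ)/def2-SVP in the gas phase stands at 26.2 kcal/mol above the minimum at the reactant end of the path; C5-C1 is 2.57 Å long (bond order 0.11), O3-C2 is 1.78 Å long (0.64).

Where does the transition state lie? The transition state is reached at 42% of the stretch of the path in which the bonds change.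

How far have the bonds moved there? The blind forecast that the transition state would be central holds: at the transition state the two forming and breaking bonds stand, on average, at 45% of their change in bond order; under 40% counts as early and over 60% as late, so it is central; the per cent of the stretch measures something else, the place on the way.

How high is the saddle point? The calculation puts it at a barrier of 37.6 kcal/mol in electronic energy above the minimum at the reactant end of the path at ωB97M-V/def2-TZVP//B3LYP-D3(BJ)/def2-SVP in the gas phase. The path's own figure is a barrier of 30.4 kcal/mol in electronic energy above the minimum at the reactant end of the path at B3LYP-D3(BJ)/def2-SVP in the gas phase. The blind forecast of 33.0 kcal/mol for the barrier in electronic energy above the minimum at the reactant end of the path at B3LYP-D3(BJ)/def2-SVP in the gas phase came out 2.6 kcal/mol too high.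

Do C5-C1 and O3-C2 change together or one after the other? The blind forecast that O3-C2 would change before C5-C1 along the path holds: along the path C5-C1 lags behind O3-C2. O3-C2 has made half of its change by 35% of the stretch of the path in which the bonds change, and C5-C1 has made half of its change by 57% of that stretch.

And the stages along the path? The blind forecast that the path would run in one stage holds: along the path the bonds change in one stage.

I go back to C5-C1 and O3-C2 once more. 74% into the stretch of the path in which the bonds change, the electronic energy at B3LYP-D3(BJ)/def2-SVP in the gas phase stands at 18.3 kcal/mol above the minimum at the reactant end of the path; C5-C1 is 1.99 Å long (bond order 0.72), O3-C2 is 2.30 Å long (0.09).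

From the point at 74% of that stretch the energy has 34.8 kcal/mol yet to fall to the minimum at the product end of the path. The calculation gives a reaction energy of -16.5 kcal/mol in electronic energy between the minima at the two ends of the path at B3LYP-D3(BJ)/def2-SVP in the gas phase.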